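Which bonds have to be made, and which lost, in `Cl[C:3]#[N+:6][N-:4]c1ccccc1.O=[N+]([O-])[CH:8]=[CH2:1]>>O=[N+]([O-])[C@@H:8]1[N:4](c2ccccc2)[N:6]=[C:3](Cl)[CH2:1]1`?

The step drawn here, read from left to right, is a 1,3-dipolar cycloaddition of a nitrile imine to an alkene.

Two bonds have to be made: C3-C1 and N4-C8. C1-C8 drops to a single bond. Nothing breaks outright: every atom of both molecules stays in the product.

What is the chlorine-bearing molecule? It is a chain of three heavy atoms: C3, N6 and N4. C3 bears a chlorine atom and is joined to N6 by a triple bond. N6 carries a formal positive charge. N4 carries a formal negative charge and bears a phenyl ring. The two ends of the chain are C3 and N4, and these are the atoms that take on new partners.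

What is its partner? It is nitroethene, an alkene of two carbons. C8 bears the nitro group and one hydrogen. C1 is a methylene end with two hydrogens.

Which end meets which? As drawn, the chlorine-bearing C3 bonds to the methylene end C1, and the phenyl-bearing N4 bonds to the nitro-bearing C8.

What is new in the product? It has a five-membered ring of C8, N4, N6, C3 and C1. The former triple bond stands as a double bond between N6 and C3, and the formal charges of the chain are gone. C3 keeps its chlorine, N4 its phenyl ring, and C8, now a stereocentre drawn in one configuration, its nitro group.

Both barriers are electronic energies in the gas phase, counted from the complex of the two partners, on geometries from B3LYP-D3(BJ)/def2-SVP. The two molecules first bind to a complex that lies 5.7 kcal/mol below them at M06-2X/def2-TZVP; the saddle point lies above that complex and 2.9 kcal/mol below the separated molecules: hence the barriers here count from the complex.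

-0.3 kcal/mol: by so much this step's barrier moves from M06-2X/def2-TZVP, 2.8 kcal/mol, to ωB97M-V/def2-TZVP, 2.5 kcal/mol. For that change the class's median is -1.0 kcal/mol over 285 steps computed alike; eight of ten lie between -1.4 kcal/mol and -0.5 kcal/mol; this step lies over the upper end of that span. In eight of ten or more of these steps the class's median, added to the barrier at M06-2X/def2-TZVP, gave the barrier at ωB97M-V/def2-TZVP to within 0.5 kcal/mol: on a next step of the class computed alike allow for that much. For this step the sum is 1.8 kcal/mol and the barrier at ωB97M-V/def2-TZVP 2.5 kcal/mol: 0.7 kcal/mol apart, outside the allowance; without the median added the miss is 0.3 kcal/mol; this step is itself among the 285 steps counted.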